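I start from the drawings. One partner is `[O-:7][N+:1]#[C:4]Cl`, the same in both reactions, with chlorine on C4 and O7 at the other end of the chain C4, N1, O7. The other partner is either `C[C:8](C)=[CH:9]C=O`, the formyl member, or `C[C:8](C)=[CH:9]c1ccccc1`, the phenyl member. Each has the double bond C8-C9. C8 carries two methyl groups in both. C9 carries one hydrogen and the group that varies.

Two bonds must form: C4-C8 and O7-C9. The reacting atoms then make a ring of five atoms. C9 is one of them. So the one change sits directly on an atom that gains a bond. I commit to that and move on.

The forecaster reasoned that the comparison would turn on the group at C9. It expected the formyl group to take up the charge building at C9. It thought the phenyl ring would serve as a weaker acceptor there. The forecaster expected the formyl member to have the lower barrier, and it guessed the size of the gap.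

Energies are given in electronic energy at ωB97M-V/def2-TZVP//B3LYP-D3(BJ)/def2-SVP in the gas phase, unless something else is named, and a barrier is counted from the separated molecules. On the direction: the blind forecast that the formyl member would have the lower barrier holds: the barrier in electronic energy above the separated molecules at ωB97M-V/def2-TZVP//B3LYP-D3(BJ)/def2-SVP in the gas phase for the phenyl member, 11.4 kcal/mol, is higher than that for the formyl member, 10.2 kcal/mol. The blind forecast of 2.5 kcal/mol for the gap by which the formyl member would lie below the other, both barriers taken in electronic energy above the separated molecules at ωB97M-V/def2-TZVP//B3LYP-D3(BJ)/def2-SVP in the gas phase, came out 1.3 kcal/mol too large, which counts as a hit. In the calculation, from one member to the other, the barrier in electronic energy above the separated molecules at ωB97M-V/def2-TZVP//B3LYP-D3(BJ)/def2-SVP in the gas phase of the phenyl member lies 1.2 kcal/mol above that of the formyl member.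

Now each transition state. The group stands on C9. The bond to ask about next is O7-C9, where the oxygen reaches that carbon. O7-C9 at the transition state of the formyl member, 2.43 Å, is shorter than that bond at the transition state of the phenyl member, 2.49 Å.

Then I go to the other new bond, C4-C8, with the two methyl groups on C8 in both members. C4-C8 at the transition state of the formyl member, 2.22 Å, is shorter than that bond at the transition state of the phenyl member, 2.29 Å.

Lengths are one measure. How far has each new bond come? By bond order is meant the Wiberg bond order in the IAO basis, at B3LYP-D3(BJ)/def2-SVP. The two members are about the same in the share of its change in bond order that C4-C8 has made and the share of its change in bond order that O7-C9 has made, all at the transition state.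

And where on the path do the two saddle points sit? The transition state is early in both members.

Where does each step end? The finished ring keeps chlorine on C4, and N1 stays bonded to O7. The computed result for the two products: the reaction energy in electronic energy between the separate, relaxed molecules of the two sides at ωB97M-V/def2-TZVP//B3LYP-D3(BJ)/def2-SVP in the gas phase for the phenyl member, -61.4 kcal/mol, is lower than that for the formyl member, -56.4 kcal/mol.

Does the C4-C8 distance at the transition state go along with the barrier here?

In this pair the lower barrier in electronic energy above the separated molecules at ωB97M-V/def2-TZVP//B3LYP-D3(BJ)/def2-SVP in the gas phase goes with the shorter C4-C8 distance at the transition state.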